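As drawn, the nitrile oxide `[O-:3][N+:4]#[C:1]C(F)(F)F` carries a trifluoromethyl group on C1, with N4 and O3 continuing the chain. The alkene `[CH2:5]=[C:9](COC)C(=O)OC` has an unsubstituted methylene end, C5, while C9 bears both a methyl ester group and a methoxymethyl group. In the product `COC[C@@:9]1(C(=O)OC)[CH2:5][C:1](C(F)(F)F)=[N:4][O:3]1` the bonds C1-C5 and O3-C9 are new bonds, and a five-membered ring results in which C9 is a quaternary carbon next to O3.

The forecaster reasoned that the trifluoromethyl group would make the dipole a poorer partner for an alkene that an ester also depletes of electrons. It thought that the quaternary centre and the methoxymethyl arm would add something to the cost of closing the bond at oxygen. The barrier was therefore expected to lie somewhat over what the forecaster judged usual for this type of addition. For the reaction energy, the forecaster argued that trading two pi bonds for two sigma bonds should release much energy, and that removal of the formal charges should help. It expected some of this to be given back through the substituted carbon and the lost conjugation of ester and alkene.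

A convention is needed at this point: energies are given in electronic energy at ωB97M-V/def2-TZVP//B3LYP-D3(BJ)/def2-SVP in the gas phase, unless something else is named, and a barrier is counted from the separated molecules. For the saddle point the calculation finds a barrier of 8.1 kcal/mol in electronic energy above the separated molecules at ωB97M-V/def2-TZVP//B3LYP-D3(BJ)/def2-SVP in the gas phase. On the height of the climb, the blind forecast of 15.5 kcal/mol for the barrier in electronic energy above the separated molecules at ωB97M-V/def2-TZVP//B3LYP-D3(BJ)/def2-SVP in the gas phase lies 7.4 kcal/mol over the calculated value. The product side is described by a reaction energy in electronic energy between the separate, relaxed molecules of the two sides at ωB97M-V/def2-TZVP//B3LYP-D3(BJ)/def2-SVP in the gas phase that comes to -56.0 kcal/mol. The blind forecast of -38.0 kcal/mol for the reaction energy in electronic energy between the separate, relaxed molecules of the two sides at ωB97M-V/def2-TZVP//B3LYP-D3(BJ)/def2-SVP in the gas phase lies 18.0 kcal/mol over the calculated value.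

The same saddle point can be quoted in other kinds of energy. With vibrations at rest included, going from electronic energy to electronic energy with zero-point energy at B3LYP-D3(BJ)/def2-SVP in the gas phase moves the barrier, counted from the separated molecules, by 0.6 kcal/mol, which counts as about the same. Likewise, going from electronic energy to enthalpy at B3LYP-D3(BJ)/def2-SVP in the gas phase moves the barrier, counted from the separated molecules, by 0.3 kcal/mol, which counts as about the same. The free energy is a different matter: going from electronic energy to free energy (harmonic, 1 atm) at B3LYP-D3(BJ)/def2-SVP in the gas phase raises the barrier, counted from the separated molecules, by 13.5 kcal/mol. The standard state of a free energy for a dissolved species is a fixed concentration of one mole per litre in place of a fixed gas pressure. With that state and the damped treatment of soft vibrations, the computed value is a barrier of 20.7 kcal/mol in free energy (low modes after Grimme, 1 M) above the separated molecules at ωB97M-V/def2-TZVP//B3LYP-D3(BJ)/def2-SVP in the gas phase.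

There remains the question from where the count begins. For the other starting point the optimised structures yield a barrier of 14.0 kcal/mol in electronic energy above the complex of the two partners at ωB97M-V/def2-TZVP//B3LYP-D3(BJ)/def2-SVP in the gas phase.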